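`CC(C)C[C:5]1=[CH:1][CH2:9][S:10](=O)(=O)[CH2:8][CH:3]=[CH:7]1`

Reading the reactant off the drawing: S10 carries two oxo oxygens and sits in the ring between two methylene carbons, C8 and C9. Each methylene carbon has a vinylic neighbour, C3 next to C8 and C1 next to C9. C1 and C3 each bear one hydrogen. C5, double-bonded to C1, carries the isobutyl group; C7, double-bonded to C3, carries one hydrogen; and C5 and C7 are joined by a single bond. The ring has seven members: six carbons and the sulfur. The step as drawn: `CC(C)C[C:5]1=[CH:1][CH2:9][S:10](=O)(=O)[CH2:8][CH:3]=[CH:7]1>>CC(C)C/[C:5]([CH:1]=[CH2:9])=[CH:7]/[CH:3]=[CH2:8].O=[S:10]=O`. As drawn, from left to right, this step is a cheletropic loss of sulfur dioxide from a 2,7-dihydrothiepine 1,1-dioxide to a hexa-1,3,5-triene whose middle double bond is cis along the chain. Two bonds break: C9-S10 and C8-S10. That frees the sulfur as a separate small molecule, `O=S=O`. On the carbon side, C9-C1 rises to a double bond, C5-C7 rises to a double bond and C3-C8 rises to a double bond, while C1-C5 drops to a single bond and C7-C3 drops to a single bond. In the open chain `[CH2:8]=[CH:3]/[CH:7]=[C:5](\[CH:1]=[CH2:9])CC(C)C`, C8 and C9 are now methylene ends, and C5 bears the isobutyl group, a vinyl group and its double bond to C7. Geometries from B3LYP-D3(BJ)/def2-SVP; on them electronic energies in the gas phase, barriers from the reactant at its lowest located minimum. This step's barrier reads 34.4 kcal/mol at M06-2X/def2-TZVP and 37.1 kcal/mol at ωB97M-V/def2-TZVP, a move by +2.7 kcal/mol. In its class, 109 steps computed alike, the same change comes to +2.7 kcal/mol in the median and to between +2.5 kcal/mol and +3.0 kcal/mol in eight of ten: this step lies inside that span. The barrier at ωB97M-V/def2-TZVP of a next step computed alike is estimated by its barrier at M06-2X/def2-TZVP with the class's median added, give or take 0.3 kcal/mol: eight of ten or more of the counted steps lay inside. With nothing added this step's barriers at M06-2X/def2-TZVP and at ωB97M-V/def2-TZVP lie 2.7 kcal/mol apart; adding the median gives 37.1 kcal/mol and leaves 0.0 kcal/mol: within the allowance. This step is one of the 109 steps counted.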